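The bonds that have to break in `Cl[C:9]1=[CH:2][CH2:6][N:7]=[N:5][C@@H:1]1c1ccccc1>>Cl/[C:9]([CH:2]=[CH2:6])=[CH:1]\c1ccccc1.[N:7]#[N:5]` are C6-N7 and C1-N5. As drawn, from left to right, this step is a retro-Diels-Alder loss of dinitrogen from a 3,6-dihydropyridazine to a diene. The left side holds one molecule, a six-membered ring of four carbons and two adjacent nitrogens. In this ring N5 and N7 are joined by a double bond. N7 is attached to C6, a methylene carbon with two hydrogens, and N5 is attached to C1, the stereocentre, which bears a phenyl group and one hydrogen. C1 is bonded to C9, the ring carbon that bears the chlorine, and C9 is double-bonded to C2, which carries one hydrogen and is bonded to C6. The right side holds two molecules: dinitrogen and an open-chain chlorinated diene with a phenyl group at one end and a methylene group at the other. N5-N7 rises to a triple bond in dinitrogen. C6-C2 rises to a double bond, the methylene end of the diene. C9-C1 rises to a double bond, the diene's other double bond. C2-C9 drops to a single bond, the link between these two double bonds. Across C9-C1 the chlorine and the phenyl group stand cis, as drawn. By reaction energy is meant the difference between the separate, relaxed molecules of the two sides; one set of geometries, optimised at B3LYP-D3(BJ)/def2-SVP, serves both levels; all energies are electronic energies in the gas phase. At B3LYP-D3(BJ)/def2-SVP this step's reaction energy is -37.0 kcal/mol; at ωB97M-V/def2-TZVP it is -39.5 kcal/mol, a shift of -2.5 kcal/mol. For this class (345 counted steps), the median shift is -5.0 kcal/mol, with eight of ten between -6.5 kcal/mol and -3.4 kcal/mol; this step, one of those counted, lies over that span. On a further step of the class, its reaction energy at B3LYP-D3(BJ)/def2-SVP less 5.0 kcal/mol stands for the one at ωB97M-V/def2-TZVP, usually to within 1.6 kcal/mol, that span's farthest reach from its median; that margin is on the change of level alone. On this step: -37.0 kcal/mol less 5.0 kcal/mol gives -42.0 kcal/mol; at ωB97M-V/def2-TZVP the calculation gives -39.5 kcal/mol, 2.5 kcal/mol away, outside the margin.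

How often such an estimate holds was counted on some computed cases of the class; for further cases it may hold less often.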